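Notes to self, straight from the drawing: `C[N+:6](C)([O-:4])[CH2:5][CH:7]1CCCC1>>C[N:6](C)[OH:4].C1CC[C:7](=[CH2:5])C1`. N6 carries a formal positive charge and four substituents: two methyl groups, the oxygen O4 with its formal negative charge, and the methylene carbon C5. C5 is joined to C7, a ring carbon that bears the hydrogen H7. The ring is a saturated carbocycle of five carbons. As drawn, from left to right, this step is a Cope elimination.

The reactant is a tertiary amine oxide, one neutral molecule with its two formal charges on the neighbouring atoms N6 and O4. Beyond C5 and H7, C7 bears two ring carbons; C5 bears two hydrogens beside its bonds to N6 and C7. Read along the chain, the reacting atoms run O4, N6, C5, C7, H7. The H7-C7 bond breaks and the H7-O4 bond forms. The C5-N6 bond breaks in the same step, and one molecule becomes two. Both products are neutral. One is dimethylhydroxylamine, `C[N:6](C)[OH:4]`, in which O4 bears the former H7 and N6 bears three substituents with its formal charge gone. The other is methylenecyclopentane, `[CH2:5]=[C:7]1CCCC1`, in which C7-C5 rises to a double bond between the ring carbon C7 and the methylene end C5.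

In this class one molecule passes through the saddle point; level, geometries and harmonic frequencies: B3LYP-D3(BJ)/def2-SVP; an ideal gas, 298.15 K, 1 atm; barriers count from the reactant at its lowest located minimum. Three terms lead from the electronic barrier to the free energy of activation: zero-point energy, thermal enthalpy, and minus the temperature times the entropy, each as a change. This step's barrier is 19.1 kcal/mol in electronic energy and 14.2 kcal/mol in free energy: a correction of -4.9 kcal/mol. The entropy term alone comes to -0.4 kcal/mol: a single molecule keeps its translation and nearly all its rotation on the way to the saddle point. With 86 of the class's steps counted the median correction is -4.5 kcal/mol; four in five range from -5.5 kcal/mol to -3.5 kcal/mol; the step told here lies inside that range. Expect a further step's barrier in free energy to be its electronic barrier less 4.5 kcal/mol, with a margin of 1.0 kcal/mol, as in at least four of five counted steps of the class. Here: 14.6 kcal/mol with the median correction, 14.2 kcal/mol by the calculation: 0.4 kcal/mol apart, inside the margin. With the geometries unchanged, a better level, ωB97M-V/def2-TZVP, gives this step an electronic barrier of 28.5 kcal/mol.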